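`C=[CH:2][N+:1](=C)[C:8](=C)[NH-:3]`

Take the two bonds to be made and broken, N3-C2 and C2-N1, and read them off this reaction: `C=[CH:2][N+:1](=C)[C:8](=C)[NH-:3]>>C=[CH:2][NH:3][C:8](=C)[N:1]=C`. Sorted by what happens to the bonds, this step stands with steps that start from one molecule, from two public data sets, recomputed at one level, in which likewise a carbon-nitrogen bond forms and a carbon-nitrogen bond breaks. The sorting looks at the changing bonds and at which of them share an atom, at nothing beyond in the molecule; the members hold up to 9 non-hydrogen atoms. What is the reactant? It is one neutral molecule that carries two formal charges, a plus on N1 and a minus on N3. What does N1 hold? It has three neighbours: C2, C8 and a methylene carbon joined to it by a double bond. C2 is the inner carbon of a vinyl group, with one hydrogen and a double bond to its methylene end. C8 stands between the two nitrogens, and it bears a methylene group by a double bond of its own. N3 is a terminal nitrogen on C8, with one hydrogen on it. Where are the reacting atoms? C2 and N3 share no bond in the reactant, and N1 and C8 lie on the path between them. Now the change: C2-N1 breaks and N3-C2 forms in the same step. C2 is the one carbon whose nitrogen partner changes: N1 in the reactant, N3 in the product. What is new in the product, `C=[CH:2][NH:3][C:8](=C)[N:1]=C`? N3 now bears the vinyl group, its hydrogen and C8, with no formal charge, and N1, also uncharged, bears C8 and the doubly bonded methylene carbon. The two barriers are taken from the minimum at the reactant end of the path; one level serves throughout, B3LYP-D3(BJ)/def2-SVP, for geometries and harmonic frequencies too; free energies are for an ideal gas at 1 atm, 298.15 K; in this class one molecule passes through the saddle point. A free energy of activation holds more than the electronic barrier: the changes in zero-point energy and thermal enthalpy, and the entropy change times minus the temperature. This step's barrier is 22.8 kcal/mol in electronic energy and 21.6 kcal/mol in free energy: a correction of -1.2 kcal/mol. Four in five of 49 counted steps of the class show a correction from -3.2 kcal/mol to -1.0 kcal/mol, median -1.8 kcal/mol; this step's correction lies inside that range. For a further step of the class: its electronic barrier less 1.8 kcal/mol, margin 1.4 kcal/mol: enough in at least four of five counted steps. Checked on this step itself: 21.0 kcal/mol from the rule, 21.6 kcal/mol from the calculation, a distance of 0.6 kcal/mol, inside the margin.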